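The one bond to be made in `OCC[C:2](C(=O)O[C@@H]1[C@@H]2[C@H](OC(=O)[C@H]2C)[C@@H](C(=C)CO)[C@](C1)(C)C=C)=[CH2:8].C1CC[CH:3]CC1>>C(CO)[C:2]([CH2:8][CH:3]1CCCCC1)C(=O)O[C@H]1C[C@]([C@@H]([C@H]2OC([C@H]([C@@H]21)C)=O)C(CO)=C)(C=C)C` is C8-C3, between the methylene carbon C8 of the substrate and the radical carbon C3 of the cyclohexyl radical. No bond breaks, but C2-C8 falls to a single bond. The change drawn is an addition of a carbon radical to the methylene end of an alkene that bears a carbonyl group.

Which groups stand on the reacting atoms? C8 carries two hydrogens and is joined to C2. C3 belongs to a six-membered ring and carries one hydrogen. C2 bears the carbonyl carbon of the ester group and a two-carbon chain that ends in a hydroxyl group. In the product the unpaired electron stands on C2, next to that carbonyl carbon, and C8 links C2 to the cyclohexane ring. The substrate holds two further carbon-carbon double bonds, and neither of them changes in the drawn reaction.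

How close do C8 and C3 come at the transition state, and how much has C2-C8 changed in that structure? The calculation locates C8-C3 measuring 2.37 Å in the transition structure, beside C2-C8 measuring 1.35 Å in the transition state. The alkene bond appears with a C2-C8 length of 1.33 Å at the reactant end and C2-C8 measuring 1.49 Å at the path's end. The new bond stands with a C8-C3 distance of 1.55 Å at the path's end.

How high does the barrier lie, and where does the step finish? For these energies, gas-phase electronic energy is meant, measured from the two partners' complex. The source of energies and geometries is OrbMol v2, a neural network potential. This step has a barrier of 4.3 kcal/mol. It comes with a reaction energy of -28.5 kcal/mol, from one end of the path to the other. The start is one located arrangement of the partners, in one conformer, which need not be the lowest. The potential mimics ωB97M-V/def2-TZVPD.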